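In the step `C[S:8][O:4][CH2:7][C:6]#[C:2]c1ccncc1>>C[S@@:8](=[O:4])[C:2](c1ccncc1)=[C:6]=[CH2:7]`, a methyl group sits on S8, which is singly bonded to O4, and O4 is bonded to the methylene carbon C7. C7 is attached to the alkyne carbon C6, and the other alkyne carbon, C2, bears a pyridine ring through the ring carbon para to the ring nitrogen. As drawn, from left to right, this step is a [2,3]-sigmatropic rearrangement of a propargylic sulfenate to an allenyl sulfoxide. S8 and C2 stand apart in the chain of the reactant, and the new bond joins them: C2-S8 forms. C7-O4 breaks, which detaches the oxygen from the methylene carbon. At the saddle point, the reacting atoms C2, C6, C7, O4 and S8 form a ring of five atoms. O4-S8 rises to a double bond, C6-C7 rises to a double bond, and the triple bond C2-C6 becomes a double bond. In the product, S8 is a stereocentre bearing the methyl group, the oxygen O4 and C2; C2 keeps the pyridine ring and starts an allene that ends in the methylene carbon C7. On geometries from B3LYP-D3(BJ)/def2-SVP throughout: electronic energies in the gas phase, with barriers from the reactant at its lowest located minimum. From M06-2X/def2-TZVP to ωB97M-V/def2-TZVP this step's barrier goes from 23.6 kcal/mol to 21.2 kcal/mol: by -2.4 kcal/mol. In its class the 138 steps computed alike have a median move of -1.9 kcal/mol; eight of ten are found in the span from -2.5 kcal/mol to -1.2 kcal/mol: this step lies inside that span. For a next step computed alike, put the ωB97M-V/def2-TZVP barrier at the M06-2X/def2-TZVP barrier plus the class's median, allowance 0.7 kcal/mol: it held in eight of ten or more of these steps. By themselves this step's two barriers differ by 2.4 kcal/mol; the class's median added gives a sum of 21.7 kcal/mol, 0.5 kcal/mol away: within the allowance. This step is itself among the 138 steps counted.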